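In the six-membered ring of `C[C:11]1=[CH:1][CH2:9][CH:8]=[C:7](c2ccc(Cl)cc2)[CH2:3]1`, C11 carries a methyl group and C7 a para-chlorophenyl group, and the methylene carbon C3 lies between these two substituted carbons. The other methylene carbon, C9, lies across the ring from C3, between C1 and C8, each of which carries one hydrogen. The step as drawn is `C[C:11]1=[CH:1][CH2:9][CH:8]=[C:7](c2ccc(Cl)cc2)[CH2:3]1>>C[c:11]1[cH:1][cH:9][cH:8][c:7](-c2ccc(Cl)cc2)[cH:3]1.[H][H]`. As drawn, from left to right, this step is a loss of dihydrogen from a cyclohexa-1,4-diene to an arene. Two molecules stand on the product side. One is `C[c:11]1[cH:1][cH:9][cH:8][c:7](-c2ccc(Cl)cc2)[cH:3]1`, a biaryl whose methyl-bearing ring is now a benzene ring, with the methyl group meta to the chlorophenyl group and the chlorine para to the bond between the two rings. The other is `[H][H]`, dihydrogen, built from H9 and H3. The new bond is H9-H3, and it is the only one; H9-C9 breaks, and C3-H3 breaks. In the product, C9 and C3 are ring carbons bearing one hydrogen each. The ring bonds C9-C1, C9-C8, C11-C3 and C3-C7, single in the diene, gain double-bond character. C1-C11 and C7-C8, double in the diene, become bonds of the benzene ring. By reaction energy is meant the difference between the separate, relaxed molecules of the two sides; both levels are run on one set of geometries, from B3LYP-D3(BJ)/def2-SVP; electronic energies in the gas phase are used throughout. The reaction energy of this step is -0.4 kcal/mol at B3LYP-D3(BJ)/def2-SVP, -2.4 kcal/mol at B3LYP-D3(BJ)/def2-TZVP; the shift is -2.0 kcal/mol. For this class (117 counted steps), the median shift is -1.9 kcal/mol, with eight of ten between -2.1 kcal/mol and -1.6 kcal/mol; among those counted, this step lies inside that span. With a further step of this class in hand, the reaction energy at B3LYP-D3(BJ)/def2-TZVP is estimated as the one at B3LYP-D3(BJ)/def2-SVP less 1.9 kcal/mol; 0.3 kcal/mol is the margin, as far as that span reaches from the median; that margin is on the change of level alone. This step by the rule: -0.4 kcal/mol less 1.9 kcal/mol comes to -2.3 kcal/mol, against -2.4 kcal/mol at B3LYP-D3(BJ)/def2-TZVP; the two values lie 0.1 kcal/mol apart, inside the margin. With the geometries unchanged, a better level, ωB97M-V/def2-TZVP, gives this step a reaction energy of +2.0 kcal/mol. In electronic energy the step is therefore uphill, not downhill.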